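`[CH:6]#[N+:2][S-:9].c1cc([C:5]2=[CH:3]CCC2)ccn1`

Question: as the group on C5 of a cyclopentene is changed, how high is the barrier to adding `C#[N+][S-]` across the ring double bond, and which other quantity goes along with that barrier?

One position varies: C5, the carbon of the ring double bond that carries a substituent. Six groups are tried there: 4-pyridyl in `[CH:3]1=[C:5](c2ccncc2)CCC1`, oxazol-2-yl in `[CH:3]1=[C:5](c2ncco2)CCC1`, 3-pyridyl in `[CH:3]1=[C:5](c2cccnc2)CCC1`, isopropyl in `CC(C)[C:5]1=[CH:3]CCC1`, 2-pyridyl in `[CH:3]1=[C:5](c2ccccn2)CCC1` and propyl in `CCC[C:5]1=[CH:3]CCC1`. The rest is common to all members: the partner, the carbocycle, and C3, the other carbon of the double bond, which carries one hydrogen.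

All six members share one reaction; the 4-pyridyl member runs as `[CH:6]#[N+:2][S-:9].c1cc([C:5]2=[CH:3]CCC2)ccn1>>c1cc([C@@:5]23CCC[C@@H:3]2[S:9][N:2]=[CH:6]3)ccn1`. Two bonds form: C6-C5, from the carbon terminus of the partner to the substituted ring carbon, and S9-C3, from the sulfur terminus to the ring carbon that bears hydrogen. C5-C3 drops to a single bond. C6-N2 is drawn triple on the left and double on the right. The partner is drawn with a formal plus on N2 and a formal minus on S9, and the product carries no formal charge. Each product holds a new five-membered ring fused to the old one, as in `[CH:6]1=[N:2][S:9][C@H:3]2CCC[C@@:5]12c1ccncc1`. C5 and C3 become the two fusion carbons, each with four different neighbours.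

What differs sits directly on a reacting atom, C5. As drawn, the members fall into two sets. Propyl and isopropyl are open-chain groups: the first is a straight chain, and the second has its branch point on the carbon bonded to C5. The other four are rings containing nitrogen, joined to C5 through a ring carbon. The three pyridyl groups are six-membered and differ in the place of the nitrogen: next to the joining carbon in 2-pyridyl, one atom removed in 3-pyridyl, opposite it in 4-pyridyl. Oxazol-2-yl is a five-membered ring whose joining carbon stands between the ring nitrogen and the ring oxygen. The ring groups can also be paired: 2-pyridyl and oxazol-2-yl have a nitrogen bonded to the joining carbon, while in 3-pyridyl and 4-pyridyl that carbon has two ring carbons as neighbours.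

How high are the barriers? Energies enter here, and unless something else is named, an energy here is an electronic energy at ωB97M-V/def2-TZVP on geometries from B3LYP-D3(BJ)/def2-SVP in the gas phase, and a barrier is counted from the separated molecules. For the open-chain groups, the highest barriers in electronic energy above the separated molecules at ωB97M-V/def2-TZVP//B3LYP-D3(BJ)/def2-SVP in the gas phase in the series are about the same: 9.8 kcal/mol for the propyl member and 9.1 kcal/mol for the isopropyl member. Among the ring groups, the barrier in electronic energy above the separated molecules at ωB97M-V/def2-TZVP//B3LYP-D3(BJ)/def2-SVP in the gas phase for the 4-pyridyl member, 6.9 kcal/mol, and that for the oxazol-2-yl member, 7.3 kcal/mol, are about the same. The 2-pyridyl ring comes with a 6.2 kcal/mol barrier in electronic energy above the separated molecules at ωB97M-V/def2-TZVP//B3LYP-D3(BJ)/def2-SVP in the gas phase for the 2-pyridyl member. The 3-pyridyl ring comes with a 7.4 kcal/mol barrier in electronic energy above the separated molecules at ωB97M-V/def2-TZVP//B3LYP-D3(BJ)/def2-SVP in the gas phase for the 3-pyridyl member. Over all six, the calculation finds a range of 3.6 kcal/mol between the lowest and the highest value of the barrier in electronic energy above the separated molecules at ωB97M-V/def2-TZVP//B3LYP-D3(BJ)/def2-SVP in the gas phase in the series. Alongside it stands a range of 3.0 kcal/mol between the lowest and the highest value of the barrier in electronic energy above the separated molecules at B3LYP-D3(BJ)/def2-SVP in the gas phase in the series.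

How far have the bonds come at the transition state? Here by bond order is meant the Wiberg bond order in the IAO basis, at B3LYP-D3(BJ)/def2-SVP. The transition state is early in all six members. For the open-chain groups, on average the two forming bonds stand at 26% of their change in bond order at the transition state of the isopropyl member, and on average the two forming bonds stand at 25% of their change in bond order at the transition state of the propyl member. Among the pyridyl rings, on average the two forming bonds stand at 28% of their change in bond order at the transition state of the 2-pyridyl member, and on average the two forming bonds stand at 28% of their change in bond order at the transition state of the 3-pyridyl member. For the remaining two rings, on average the two forming bonds stand at 28% of their change in bond order at the transition state of the 4-pyridyl member, and on average the two forming bonds stand at 29% of their change in bond order at the transition state of the oxazol-2-yl member.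

How evenly do the two new bonds advance? In rising order of the synchronicity at the transition state: the isopropyl member, 0.89, and the propyl member, 0.90, about the same; the 3-pyridyl member, 0.97, and the oxazol-2-yl member, 0.98, and the 4-pyridyl member, 0.99, and the 2-pyridyl member, 1.00, about the same. Which new bond stands in front in the ring groups? C6-C5 and S9-C3 are about equally far along at the transition state of the 2-pyridyl member, and at the transition state of the 3-pyridyl member, C6-C5 and S9-C3 are about equally far along. In the remaining pair, at the transition state of the 4-pyridyl member, S9-C3 and C6-C5 are about equally far along, and at the transition state of the oxazol-2-yl member, S9-C3 and C6-C5 are about equally far along.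

Then the distances, starting with C6-C5. The calculation places C6-C5 at 2.21 Å at the transition state of the isopropyl member, C6-C5 at 2.22 Å at the transition state of the propyl member and C6-C5 at 2.22 Å at the transition state of the oxazol-2-yl member. The pyridyl rings have C6-C5 at 2.22 Å at the transition state of the 2-pyridyl member, C6-C5 at 2.23 Å at the transition state of the 3-pyridyl member and C6-C5 at 2.24 Å at the transition state of the 4-pyridyl member. What of S9-C3? In rising order of the length of S9-C3 at the transition state: the oxazol-2-yl member, 2.73 Å, and the 4-pyridyl member, 2.74 Å, and the 3-pyridyl member, 2.75 Å, and the 2-pyridyl member, 2.76 Å, about the same; the isopropyl member, 2.89 Å, and the propyl member, 2.89 Å, about the same. Does this distance go along with the barrier? Among the six members, in every pair that differs in both, the lower barrier in electronic energy above the separated molecules at ωB97M-V/def2-TZVP//B3LYP-D3(BJ)/def2-SVP in the gas phase goes with the shorter S9-C3 distance at the transition state; in two further pairs the barrier differs though that distance does not. Now the reaction energies.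

For the open-chain groups the computed values are a reaction energy for the isopropyl member of -54.5 kcal/mol in electronic energy between the separate, relaxed molecules of the two sides at ωB97M-V/def2-TZVP//B3LYP-D3(BJ)/def2-SVP in the gas phase and a reaction energy for the propyl member of -54.6 kcal/mol in electronic energy between the separate, relaxed molecules of the two sides at ωB97M-V/def2-TZVP//B3LYP-D3(BJ)/def2-SVP in the gas phase. Two of the ring groups come with a reaction energy for the 2-pyridyl member of -52.8 kcal/mol in electronic energy between the separate, relaxed molecules of the two sides at ωB97M-V/def2-TZVP//B3LYP-D3(BJ)/def2-SVP in the gas phase and a reaction energy for the 3-pyridyl member of -51.8 kcal/mol in electronic energy between the separate, relaxed molecules of the two sides at ωB97M-V/def2-TZVP//B3LYP-D3(BJ)/def2-SVP in the gas phase. The remaining two come with a reaction energy for the 4-pyridyl member of -51.6 kcal/mol in electronic energy between the separate, relaxed molecules of the two sides at ωB97M-V/def2-TZVP//B3LYP-D3(BJ)/def2-SVP in the gas phase and a reaction energy for the oxazol-2-yl member of -50.9 kcal/mol in electronic energy between the separate, relaxed molecules of the two sides at ωB97M-V/def2-TZVP//B3LYP-D3(BJ)/def2-SVP in the gas phase. Does the reaction energy go along with the barrier here? Among the six members, in eight of the nine pairs that differ in both, the lower barrier in electronic energy above the separated molecules at ωB97M-V/def2-TZVP//B3LYP-D3(BJ)/def2-SVP in the gas phase goes with the higher reaction energy between the separate, relaxed molecules of the two sides, in the other one with the lower; in one further pair the barrier differs though the reaction energy does not.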